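`C/[N:4]=[C:8](\c1ccc(F)cc1)[O:1][c:9]1ccccc1>>C[N:4]([C:8](c1ccc(F)cc1)=[O:1])[c:9]1ccccc1`

`C/[N:4]=[C:8](\c1ccc(C#N)cc1)[O:1][c:9]1ccccc1>>C[N:4]([C:8](c1ccc(C#N)cc1)=[O:1])[c:9]1ccccc1`

The two reactions drawn here belong to one class: read from left to right, each is a Chapman rearrangement.

Same in both: the core that reacts. Each starting molecule is an imidate ester, with a carbon C8 double-bonded to N4 and single-bonded to O1. N4 carries a methyl group, O1 carries an unsubstituted phenyl ring through its ring carbon C9, and C8 carries a para-substituted benzene ring. In both reactions the phenyl ring leaves oxygen for nitrogen: the new bond C9-N4 forms and C9-O1 breaks. The drawing also rewrites the bonds around C8: O1-C8 rises to a double bond and C8-N4 drops to a single bond. The methyl group stays on N4 throughout.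

The one change between the two is the para substituent on the ring at C8. The 4-fluorophenyl member has a fluorine there, the 4-cyanophenyl member a cyano group. That ring is bonded directly to C8, an atom outside the bond that forms and the bond that breaks, and C8 is the neighbour of both O1 and N4. The fluorine or cyano group itself stands further off, para to the ring carbon bonded to C8.

Each product is a tertiary amide: N4 holds the methyl group, the phenyl ring and the carbonyl carbon C8, with O1 as the carbonyl oxygen, and the ring at C8 keeps its para substituent.

The two barriers have one kind of zero: the reactant at its lowest located minimum; the geometries come from B3LYP-D3(BJ)/def2-SVP for both levels; every barrier below is an electronic energy in the gas phase; a gap is called only where it is larger than 1.0 kcal/mol.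

The 4-fluorophenyl member comes to a barrier of 39.2 kcal/mol at B3LYP/def2-SVP, the 4-cyanophenyl member to one of 40.3 kcal/mol: the two lie 1.1 kcal/mol apart, and the 4-fluorophenyl member has the lower barrier.

At B3LYP-D3(BJ)/def2-SVP one finds a barrier of 39.4 kcal/mol for the 4-fluorophenyl member and of 40.5 kcal/mol for the 4-cyanophenyl member; the 4-fluorophenyl member's is the lower by 1.1 kcal/mol.

The barriers move by +0.2 kcal/mol for the 4-fluorophenyl member and by +0.2 kcal/mol for the 4-cyanophenyl member between B3LYP/def2-SVP and B3LYP-D3(BJ)/def2-SVP; the gap, the 4-cyanophenyl member's barrier less the 4-fluorophenyl member's, stays at +1.1 kcal/mol: no move, to the tenth.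

Taking the counted pairs of the class together, 178 pairs of 132 reactions, the median size of a barrier's move is 0.2 kcal/mol, that of a gap's move 0.2 kcal/mol; 0.8 kcal/mol or less holds for eight of ten gaps; where the gap is called at B3LYP/def2-SVP, in 94 pairs, the order holds at B3LYP-D3(BJ)/def2-SVP in 86, turns in none and is too close to call in 8; the count holds this pair too.

With a further pair of the class in view, the gap at B3LYP/def2-SVP carries over to B3LYP-D3(BJ)/def2-SVP as it is, within 0.8 kcal/mol in eight cases of ten; against a gap's 0.2 kcal/mol, a barrier's own median move is 0.2 kcal/mol: no more; the 0.8 kcal/mol comes from the spread of the gaps' moves and holds nothing of the error of either level.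

The gap of this pair moves by 0.0 kcal/mol, which lies within the 0.8 kcal/mol of eight in ten; the 4-fluorophenyl member has the lower barrier at B3LYP/def2-SVP and at B3LYP-D3(BJ)/def2-SVP alike: the order holds.

How often such an estimate holds was counted on some computed cases of the class; for further cases it may hold less often.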